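`COC/[CH:7]=[CH:3]/[CH:1]=[CH2:2].N#C[C:4]#[C:6]C#N`

Six atoms form the ring in which the bonds change: C2, C1, C3 and C7 of the chain with its two double bonds, and C4 and C6 of the triple bond, as drawn in `COC/[CH:7]=[CH:3]/[CH:1]=[CH2:2].N#C[C:4]#[C:6]C#N>>COC[C@H:7]1[CH:3]=[CH:1][CH2:2][C:4](C#N)=[C:6]1C#N`. C7 carries the methoxymethyl group, and C4 and C6 each carry a cyano group. C2-C4 and C7-C6 are the two new bonds. C1-C3 gains double-bond character, while C2-C1 and C3-C7 each drop to a single bond. C4-C6 is drawn as a triple bond on the left and as a double bond on the right.

The step drawn here, read from left to right, is a Diels-Alder reaction with an alkyne as the dienophile.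

How high is the barrier of this step, and which number does that word mean? One saddle point can be quoted in several ways, so the convention comes first. The setting, unless another is named: electronic energy, ωB97M-V/def2-TZVP//B3LYP-D3(BJ)/def2-SVP, the gas phase, with a barrier measured from the separated molecules. In that setting, the calculation gives the step a barrier of 13.8 kcal/mol in electronic energy above the separated molecules at ωB97M-V/def2-TZVP//B3LYP-D3(BJ)/def2-SVP in the gas phase.

What happens when the bare electronic energy gives way to the other kinds? With zero-point energy, the step has a barrier of 14.9 kcal/mol in electronic energy with zero-point energy above the separated molecules at ωB97M-V/def2-TZVP//B3LYP-D3(BJ)/def2-SVP in the gas phase.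

The enthalpy of activation is the enthalpy difference between the saddle point and its starting point. For this step, the computed value is a barrier of 14.1 kcal/mol in enthalpy above the separated molecules at ωB97M-V/def2-TZVP//B3LYP-D3(BJ)/def2-SVP in the gas phase.

Free energy is the next kind, and the harmonic treatment gives the step a barrier of 26.5 kcal/mol in free energy (harmonic, 1 atm) above the separated molecules at ωB97M-V/def2-TZVP//B3LYP-D3(BJ)/def2-SVP in the gas phase. With the low modes treated after Grimme, the step has a barrier of 26.9 kcal/mol in free energy (low modes after Grimme, 1 atm) above the separated molecules at ωB97M-V/def2-TZVP//B3LYP-D3(BJ)/def2-SVP in the gas phase.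

What does the standard state do? The harmonic treatment now gives a barrier of 24.6 kcal/mol in free energy (harmonic, 1 M) above the separated molecules at ωB97M-V/def2-TZVP//B3LYP-D3(BJ)/def2-SVP in the gas phase. The Grimme treatment gives a barrier of 25.0 kcal/mol in free energy (low modes after Grimme, 1 M) above the separated molecules at ωB97M-V/def2-TZVP//B3LYP-D3(BJ)/def2-SVP in the gas phase.

From where is the count made? A second starting point gives the step a barrier of 17.1 kcal/mol in electronic energy above the complex of the two partners at ωB97M-V/def2-TZVP//B3LYP-D3(BJ)/def2-SVP in the gas phase. The free energy in the Grimme treatment then comes to a barrier of 19.3 kcal/mol in free energy (low modes after Grimme, 1 M) above the complex of the two partners at ωB97M-V/def2-TZVP//B3LYP-D3(BJ)/def2-SVP in the gas phase.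

How far apart do the two starting points lie? Counted from the complex of the two partners the barrier in electronic energy at B3LYP-D3(BJ)/def2-SVP in the gas phase is 4.5 kcal/mol higher than counted from the separated molecules. The depth of the complex is no sharp number here: in a double-zeta basis close partners borrow each other's basis functions, and that lowers both the complex and the transition state by a few kcal/mol against the separated molecules.

Where does the step lead?

The path shows a -61.2 kcal/mol reaction energy in electronic energy between the minima at the two ends of the path at B3LYP-D3(BJ)/def2-SVP in the gas phase.

The step has a -66.6 kcal/mol reaction energy in electronic energy between the minima at the two ends of the path at ωB97M-V/def2-TZVP//B3LYP-D3(BJ)/def2-SVP in the gas phase.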